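In `c1c[n:9][c:6]([N:5]=[N+:2]=[N-:3])cc1C1OCCO1>>c1c[n:9]2[n:3][n:2][n:5][c:6]2cc1C1OCCO1` the bond to be made is N9-N3, and none has to be broken. The step drawn here, read from left to right, is an azide-tetrazole ring closure. The reactant, `[N-:3]=[N+:2]=[N:5][c:6]1cc(C2OCCO2)cc[n:9]1`, is a pyridine whose ring nitrogen is N9. The ring carbon next to it, C6, carries an azide group through N5. That chain runs N5, N2, N3: N2 bears a formal positive charge and the end atom N3 a formal negative charge. N9 has its two ring bonds and nothing else attached. Two ring carbons along from C6, on the side away from N9, stands a dioxolane ring, a five-membered ring of three carbons and two oxygens, joined through the carbon between its two oxygens. The product, `c1c[n:9]2[n:3][n:2][n:5][c:6]2cc1C1OCCO1`, has a new five-membered ring made of N9, N3, N2, N5 and C6, sharing N9 and C6 with the six-membered ring. N9 now bears three ring bonds, C6-N5 gains double-bond character, and the product as drawn carries no formal charges. Gas phase, electronic energies, barriers from the reactant at its lowest located minimum; the geometries come from B3LYP-D3(BJ)/def2-SVP. From M06-2X/def2-TZVP to ωB97M-V/def2-TZVP this step's barrier goes from 23.4 kcal/mol to 20.0 kcal/mol: by -3.4 kcal/mol. The moves of 430 steps computed alike in its class have the median -3.4 kcal/mol; the middle eight tenths reach from -3.6 kcal/mol to -2.9 kcal/mol: this step lies inside that span. The barrier at ωB97M-V/def2-TZVP of a next step computed alike is estimated by its barrier at M06-2X/def2-TZVP with the class's median added, give or take 0.5 kcal/mol: in eight of ten cases or more a counted step stayed within the allowance. Before anything is added, this step's two barriers stand 3.4 kcal/mol apart; the median puts the sum at 20.0 kcal/mol, a distance of 0.0 kcal/mol: within the allowance. This step is itself among the 430 steps counted.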